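What does the step `C/[N:5]=[N+:6](\C)[N-:2]C.C1[CH:9]=[CH:1]1>>C[N:5]1[N:6](C)[N:2](C)[C@H:1]2C[C@@H:9]12` make and break, atom by atom?

A methyl group sits on each of the three nitrogens of the dipole: N5, N6 and N2. N6, its middle atom, carries the formal positive charge, and N2 carries the formal negative charge. The alkene is a three-membered ring in which C9 and C1, joined by the double bond, each carry one hydrogen and share one methylene group. The step drawn here, read from left to right, is a 1,3-dipolar cycloaddition of an azimine to an alkene.

The product is a single uncharged bicyclic molecule, `C[N:5]1[C@@H:9]2C[C@@H:1]2[N:2](C)[N:6]1C`. Its five-membered ring runs through N5, N6, N2, C1 and C9, and the C9-C1 edge also belongs to the three-membered ring. Two bonds form, N5-C9 and N2-C1, and each is a new bond from a terminal nitrogen of the dipole to an alkene carbon. No link between two atoms is lost. N5-N6 drops to a single bond, and C9-C1 drops to a single bond.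

The comparison is of electronic energies in the gas phase; the geometries come from B3LYP-D3(BJ)/def2-SVP and stay the same at both levels; a reaction energy is the difference between the separate, relaxed molecules of the two sides. The reaction energy of this step is -49.1 kcal/mol at B3LYP/def2-SVP, -56.5 kcal/mol at B3LYP-D3(BJ)/def2-SVP: a shift of -7.4 kcal/mol. Within the class, over 232 counted steps, the shift has its median at -9.4 kcal/mol; -10.9 kcal/mol to -7.8 kcal/mol holds eight of ten; among those counted, this step lies over that span. With a further step of this class in hand, take 9.4 kcal/mol off its reaction energy at B3LYP/def2-SVP to estimate the one at B3LYP-D3(BJ)/def2-SVP, give or take 1.6 kcal/mol (how far the span above reaches from its median); the margin is on the shift between the two levels alone, not on how accurate either level is. Worked on this step, -49.1 kcal/mol less 9.4 kcal/mol makes -58.5 kcal/mol, against -56.5 kcal/mol at B3LYP-D3(BJ)/def2-SVP, a gap of 2.0 kcal/mol, outside the margin.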